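`CCC[C:7](=[C:10]=[O:8])[C:1](C)=[O:6].[CH:5]#[CH:2]>>CCC[c:7]1[c:10](=[O:8])[cH:2][cH:5][o:6][c:1]1C`

`CC(=O)OC[C:7](=[C:10]=[O:8])[C:1](C)=[O:6].[CH:5]#[CH:2]>>CC(=O)OC[c:7]1[c:10](=[O:8])[cH:2][cH:5][o:6][c:1]1C`

The two reactions shown share their class: either one, taken from left to right as drawn, is a [4+2] cycloaddition of an alpha-oxoketene with an alkyne to a 4H-pyran-4-one.

The propyl member and the acetoxymethyl member share the alkyne on the left-hand side, with C5 and C2 joined by a triple bond. They also share the reacting frame of the other left-hand molecule: a ketene unit of C7, C10 and O8, in which C7 also carries an acetyl group with C1 as its carbonyl carbon and O6 as its oxygen. The right-hand side of each reaction holds a single molecule with a six-membered ring that contains one oxygen atom. Read round, this ring runs O6, C5, C2, C10, C7, C1 and back to O6, with O8 as the carbonyl oxygen on C10. Two bonds are new on the right-hand side: O6-C5 and C10-C2. No pair of atoms bonded on the left-hand side is unbonded on the right-hand side; what is gone is bond multiplicity. O6-C1 drops to a single bond, C7-C10 drops to a single bond, and C5-C2, triple on the left, is a double bond on the right. C1-C7 rises to a double bond. The one group that differs is the substituent on C7: a propyl group in the propyl member, an acetoxymethyl group in the acetoxymethyl member. On both sides it sits directly on an atom whose bonds change: on the left on the ketene carbon C7, on the right on the ring atom C7, between C1 and C10.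

A reaction energy is, for both members, the difference between the separate, relaxed molecules of the two sides, left-hand side subtracted from right-hand side; which member has the lower, that is the more negative, reaction energy is said only for differences above 1.0 kcal/mol; the same structures, those optimised at B3LYP-D3(BJ)/def2-SVP, are used at both levels; neither the kind of energy nor the medium changes: each number is an electronic reaction energy in the gas phase.

Taken at B3LYP-D3(BJ)/def2-SVP, the reaction energy is -65.8 kcal/mol in the propyl member's case and -64.5 kcal/mol in the acetoxymethyl member's; the two differ by 1.3 kcal/mol, with the propyl member the lower.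

At ωB97M-V/def2-TZVP, -59.0 kcal/mol is computed as the reaction energy of the propyl member, -57.6 kcal/mol as that of the acetoxymethyl member: the propyl member is lower in reaction energy by 1.4 kcal/mol.

On paper, the acetoxymethyl member's reaction forwards and the propyl member's backwards add up to an exchange, whose energy is the acetoxymethyl member's reaction energy less the propyl member's.

The propyl member's reaction energy shifts by +6.8 kcal/mol between B3LYP-D3(BJ)/def2-SVP and ωB97M-V/def2-TZVP; the acetoxymethyl member's shifts by +6.9 kcal/mol; the difference reads +1.3 kcal/mol at B3LYP-D3(BJ)/def2-SVP and +1.4 kcal/mol at ωB97M-V/def2-TZVP and so changes by 0.1 kcal/mol.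

From 229 reactions of this class 333 pairs were formed and counted: the median sizes are 6.0 kcal/mol for the shift of a reaction energy and 0.6 kcal/mol for the change of a difference; in eight pairs out of ten the change stays at 1.4 kcal/mol or less; a lower member is named at B3LYP-D3(BJ)/def2-SVP in 217 pairs; at ωB97M-V/def2-TZVP that member stays lower in 194, gives way in none, and the call is too close in 23; that count includes this pair.

In the case of one more pair from this class, the difference at ωB97M-V/def2-TZVP can be put equal to the one at B3LYP-D3(BJ)/def2-SVP, a rule that is off by 1.4 kcal/mol or less eight times out of ten; in 194 of the 217 ranked pairs the lower member stays the same; one reaction energy alone shifts by 6.0 kcal/mol in the median, at least double the 0.6 kcal/mol of a difference; the accuracy of either level is not what these counts test.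

This pair: a change of 0.1 kcal/mol in the difference, within the 1.4 kcal/mol that covers eight pairs in ten; the ranking is the same both times: the propyl member lies lower at B3LYP-D3(BJ)/def2-SVP and at ωB97M-V/def2-TZVP.

How often such an estimate holds was counted on some computed cases of the class; for further cases it may hold less often.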